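On seeing `Cc1cn([C@H]2C=C[C@](C[OH:2])(C(N)=O)S2)c(=O)[nH]c1=O.CC(C)[C:6](=O)[n+:1]1ccc(N2CCCC2)cc1.CC(=O)[O-:3]>>Cc1cn([C@H]2C=C[C@](C[O:2][C:6](=O)C(C)C)(C(N)=O)S2)c(=O)[nH]c1=O.CC(=O)[OH:3].c1c[n:1]ccc1N1CCCC1`, the forecaster thought of the primary hydroxyl oxygen O2 attacking the carbonyl carbon C6 of the cation. In kind, the step is an acyl transfer from an acyl pyridinium ion to an alcohol, with a carboxylate taking the proton. The forecaster had the drawings, the bonds that change, the method and what was asked, and no number.

It reasoned that the reactants in the gas phase would lie as a tight ion pair, with acetate held near the hydroxyl group and near the cationic acyl group. The forecaster judged that this pair would be strongly stabilised. The reaction should neutralise the charges, and the pyridine should be a very good leaving group once the carbonyl is attacked. The forecaster argued that these last two points should work against a tall barrier. It reasoned that two factors would raise the barrier all the same. The pyrrolidino donor should strengthen the bond from N1 to the acyl group, and it should lower the electrophilicity of C6. The branched isopropyl group next to C6 should hinder approach, and the hydroxymethyl group on its quaternary ring carbon should add to that. Some reorganisation of the ion pair should also be needed to align the attacking oxygen with the carbonyl. From these points the forecaster inferred a single figure for the barrier.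

For the geometry, the forecaster expected substantial tetrahedral character at C6 in the transition state. The bond C6-N1 should be clearly stretched, because a cationic pyridine should depart easily from a tetrahedral centre. The forecaster reasoned that acetate would be a very strong base in the gas phase. The proton should therefore be moving towards O3, and O2-H2 should be clearly lengthened, with H2 not yet fully transferred.

OrbMol v2 (a neural network potential) supplied both energies and geometries. The potential imitates ωB97M-V with def2-TZVPD. A small network taught on like steps at the potential's target DFT level adjusted the electronic energies and left the geometries unchanged. The zero is the reactant-side minimum, in gas-phase electronic energy; in that minimum the molecules form a single complex.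

The height of the step comes first: the computation yields a 6.7 kcal/mol barrier. The blind guess of 9.0 kcal/mol for the barrier proved 2.3 kcal/mol too high. The step as a whole carries a -20.3 kcal/mol reaction energy, between the minima at either end, the products staying together as one complex. A single arrangement and conformer of the partners was followed, and a lower one may exist.

GFN2-xTB yielded the bond orders, of Wiberg's kind. The reactant shows C6-N1 at 1.46 Å in the path's first minimum, and the optimised saddle point shows C6-N1 measuring 1.52 Å at the saddle. The guess of 1.72 Å for C6-N1 turned out 0.20 Å too long. The saddle point also carries a bond order of 0.84 for C6-N1.

O2-C6 is the new bond to the carbonyl carbon. The transition state shows O2-C6 measuring 2.03 Å in the transition structure, along with a bond order of 0.29 for O2-C6. The product has O2-C6 of length 1.36 Å in the path's last minimum.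

On the acetate side, H2-O3 is the new bond. The saddle point has an H2-O3 separation of 1.12 Å at the saddle point, along with a bond order of 0.55 for H2-O3. The product shows H2-O3 measuring 0.98 Å at the path's product end.

O2-H2 breaks in the same step. The transition state carries a bond order of 0.29 for O2-H2. In the computed structures, the reactant has O2-H2 of length 1.01 Å at the reactant end of the path, and the saddle point has O2-H2 measuring 1.32 Å at the saddle point. The forecast of 1.15 Å for O2-H2 turned out 0.17 Å too short. The electronic energies hold no zero-point energy, and a hydrogen moves in this step. The path ends with the pyridine off the carbon, and a shallow adduct in between cannot be ruled out at the reference level.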